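The one bond to be made in `CCC[C-:9]([CH:5]=[CH2:4])[N+:1]#[C:6]C>>CCC[C:9]1=[CH:5][CH2:4][C:6](C)=[N:1]1` is C6-C4. C4 is the methylene end of the vinyl group on C9, and C6 is the carbon beyond N1 that bears the methyl group. In the same step C9-C5 rises to a double bond, C5-C4 drops to a single bond and N1-C6 drops from a triple to a double bond. The reactant carries a formal negative charge on C9 and a formal positive charge on N1; in the product both atoms are formally neutral. The product holds a five-membered ring with one nitrogen atom, and the propyl chain stays on the ring. As drawn, from left to right, this step is a 1,5-electrocyclisation of a C-vinyl nitrile ylide.

How high is the barrier of this ring closure, and from where is it counted? How far does the number move with the level of theory, and how far with the medium?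

Unless something else is named, an energy here is an electronic energy at ωB97M-V/def2-TZVP on geometries from B3LYP-D3(BJ)/def2-SVP in the gas phase, and a barrier is counted from the reactant at its lowest located minimum. The calculation gives the ring closure a 9.8 kcal/mol barrier in electronic energy above the reactant at its lowest located minimum at ωB97M-V/def2-TZVP//B3LYP-D3(BJ)/def2-SVP in the gas phase. The path also has a minimum at its reactant end, and that minimum is a starting point of its own. From there the same saddle point presents a 9.3 kcal/mol barrier in electronic energy above the minimum at the reactant end of the path at ωB97M-V/def2-TZVP//B3LYP-D3(BJ)/def2-SVP in the gas phase.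

The next question concerns the level of theory, with the geometries left untouched. The barrier in electronic energy above the reactant at its lowest located minimum in the gas phase, always with the saddle point and the minima on both sides as optimised at B3LYP-D3(BJ)/def2-SVP, comes to 12.6 kcal/mol at B3LYP-D3(BJ)/def2-SVP, 12.3 kcal/mol at M06-2X/6-311+G(d,p), 11.1 kcal/mol at PBE0-D3(BJ)/def2-TZVP, 11.8 kcal/mol at ωB97X-D/def2-TZVP and 9.8 kcal/mol at ωB97M-V/def2-TZVP. Each shift can then be read against the level that produced the geometries. Set against B3LYP-D3(BJ)/def2-SVP, M06-2X/6-311+G(d,p)//B3LYP-D3(BJ)/def2-SVP moves the barrier, counted from the reactant at its lowest located minimum, by 0.3 kcal/mol, which counts as about the same, both in electronic energy in the gas phase. Next in line, set against B3LYP-D3(BJ)/def2-SVP, PBE0-D3(BJ)/def2-TZVP//B3LYP-D3(BJ)/def2-SVP lowers the barrier, counted from the reactant at its lowest located minimum, by 1.5 kcal/mol, both in electronic energy in the gas phase. The third comparison runs the same way: set against B3LYP-D3(BJ)/def2-SVP, ωB97X-D/def2-TZVP//B3LYP-D3(BJ)/def2-SVP moves the barrier, counted from the reactant at its lowest located minimum, by 0.8 kcal/mol, which counts as about the same, both in electronic energy in the gas phase.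

The medium comes last, with the reacting structure placed in a continuum. For the first solvent, going from the gas phase to a conductor-like polarizable continuum model of acetonitrile at B3LYP-D3(BJ)/def2-SVP, in electronic energy, moves the barrier, counted from the reactant at its lowest located minimum, by 0.4 kcal/mol, which counts as about the same, and going from the gas phase to the SMD (solvation model based on density) continuum model of acetonitrile at B3LYP-D3(BJ)/def2-SVP, in electronic energy, moves the barrier, counted from the reactant at its lowest located minimum, by 0.4 kcal/mol, which counts as about the same. For the second solvent, going from the gas phase to a conductor-like polarizable continuum model of toluene at B3LYP-D3(BJ)/def2-SVP, in electronic energy, moves the barrier, counted from the reactant at its lowest located minimum, by 0.2 kcal/mol, which counts as about the same, and going from the gas phase to the SMD (solvation model based on density) continuum model of toluene at B3LYP-D3(BJ)/def2-SVP, in electronic energy, moves the barrier, counted from the reactant at its lowest located minimum, by 0.2 kcal/mol, which counts as about the same.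

Where does the step lead? The step has a -42.9 kcal/mol reaction energy in electronic energy between the minima at the two ends of the path at B3LYP-D3(BJ)/def2-SVP in the gas phase. The path shows a -51.7 kcal/mol reaction energy in electronic energy between the minima at the two ends of the path at ωB97M-V/def2-TZVP//B3LYP-D3(BJ)/def2-SVP in the gas phase.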